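`C/[CH:2]=[C:1](/C)[C:5](=[O:9])[NH:6]O`

Methyl groups sit on both alkene carbons, C1 and C2; C2 also bears a hydrogen, and C1 also bears C5, the carbonyl carbon of a hydroxamic acid, whose nitrogen N6 carries a hydrogen and a hydroxy group: `C/[CH:2]=[C:1](/C)[C:5](=[O:9])[NH:6]O>>C[CH:2]([C:1](C)=[C:5]=[O:9])[NH:6]O`. Sorted by what happens to the bonds, this step stands with steps that start from one molecule, from two public data sets, recomputed at one level, in which likewise a carbon-nitrogen bond forms, a carbon-nitrogen bond breaks, a carbon-carbon single bond becomes a double bond and a carbon-carbon double bond becomes a single bond. The sorting looks at the changing bonds and at which of them share an atom, at nothing beyond in the molecule; the members hold up to 9 non-hydrogen atoms.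

The reactant, `C/[CH:2]=[C:1](/C)[C:5](=[O:9])[NH:6]O`, is one open chain with the alkene joined directly to the carbonyl carbon, and O9 is the oxygen of that carbonyl. The product, `C[C:1](=[C:5]=[O:9])[CH:2](C)[NH:6]O`, is an isomer of it and a ketene. The nitrogen is bonded to one carbon on each side of the arrow, and they are different carbons: N6-C5 breaks and N6-C2 forms. In the carbon chain, C1-C2 drops to a single bond and C5-C1 rises to a double bond. What is new in the product is a saturated C2 bearing a methyl group, a hydrogen and N6, joined to a C1 with a double bond to C5, and a C5 that bears no nitrogen, with O9 as its other neighbour.

Measured from the minimum at the reactant end of the path, the two barriers share one level, B3LYP-D3(BJ)/def2-SVP in the gas phase, which also gave geometries and harmonic frequencies; in this class one molecule passes through the saddle point. The energy that vibrations keep at absolute zero, the zero-point energy, differs between starting point and saddle point: that difference is added to the electronic barrier. This step's barrier is 51.1 kcal/mol in electronic energy and 49.8 kcal/mol with zero-point energy: a correction of -1.3 kcal/mol. Four in five of 165 counted steps of the class show a correction from -2.9 kcal/mol to -1.1 kcal/mol, median -1.8 kcal/mol; this step's correction lies inside that range. With only the electronic barrier of a further step in hand: take off 1.8 kcal/mol, keep 1.1 kcal/mol as margin; at least four of five counted steps lay inside. Checked on this step itself: 49.3 kcal/mol from the rule, 49.8 kcal/mol from the calculation, a distance of 0.5 kcal/mol, inside the margin.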